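As drawn, the reacting atoms of `C[C:3]#[N+:9][CH2-:2].O=[N+]([O-])/[CH:7]=[CH:5]/C1CC1>>C[C:3]1=[N:9][CH2:2][C@H:7]([N+](=O)[O-])[C@H:5]1C1CC1` carry a methyl group on C3, two hydrogens on C2, a nitro group on C7 and a cyclopropyl group on C5, with one hydrogen each on C5 and C7. As drawn, from left to right, this step is a 1,3-dipolar cycloaddition of a nitrile ylide to an alkene.

The ylide `[CH2-:2][N+:9]#[C:3]C` is an open chain with N9 at its centre, between C3 and C2; its carbon-nitrogen triple bond lies on the side of the methyl group, N9 carries a formal positive charge and C2 a formal negative charge. The alkene `O=[N+]([O-])/[CH:7]=[CH:5]/C1CC1` holds C5 and C7 in a double bond, drawn trans. The product `C[C:3]1=[N:9][CH2:2][C@H:7]([N+](=O)[O-])[C@H:5]1C1CC1` is one molecule with a five-membered ring of four carbons and one nitrogen, running C3, N9, C2, C7, C5. C3-C5 and C2-C7 are the two new bonds. C5-C7 drops to a single bond. The triple bond of the ylide appears in the ring as a carbon-nitrogen double bond, and the formal charges on N9 and C2 are gone. The drawing shows no bond broken outright. C5 and C7 are stereocentres in the product, each drawn with a defined configuration.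

The comparison is of electronic energies in the gas phase; the two levels differ in how the energy is computed, not in the structures: the geometries are those of B3LYP-D3(BJ)/def2-SVP; reaction energies are differences between the separate, relaxed molecules of the two sides. This step's reaction energy reads -70.4 kcal/mol at B3LYP-D3(BJ)/def2-SVP and -78.0 kcal/mol at ωB97M-V/def2-TZVP; the shift is -7.6 kcal/mol. Over 262 counted steps of this class, the median shift is -6.6 kcal/mol and eight of ten fall between -7.9 kcal/mol and -5.8 kcal/mol; among those counted, this step lies inside that span. With a further step of this class in hand, take 6.6 kcal/mol off the value at B3LYP-D3(BJ)/def2-SVP, and the result estimates that step's reaction energy at ωB97M-V/def2-TZVP, allowing 1.3 kcal/mol, that span's farthest reach from its median; that margin is on the change of level alone. Applied to this step, the rule turns -70.4 kcal/mol into -77.0 kcal/mol (less 6.6 kcal/mol); the value computed at ωB97M-V/def2-TZVP is -78.0 kcal/mol; the difference, 1.0 kcal/mol, is inside the margin.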